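`C/[N:6]=[N+:2](\C)[N-:9]C(=O)C(F)(F)F.C[C:4]#[C:1]C(F)(F)F`

Swap the group on one carbon of a triple bond: what else moves along with the barrier to ring closure?

Every member starts from the same nitrogen partner, `C/[N:6]=[N+:2](\C)[N-:9]C(=O)C(F)(F)F`. It is a chain of three nitrogens: N6 carries a methyl group and is double-bonded to N2, N2 carries a methyl group and the positive charge, and N9 carries the negative charge and a carbonyl group. The other partner has a triple bond between C1 and C4. C4 carries a methyl group in all six members, and C1 carries the group that varies. The trifluoromethyl member stands for the rest: `C/[N:6]=[N+:2](\C)[N-:9]C(=O)C(F)(F)F.C[C:4]#[C:1]C(F)(F)F>>C[N:6]1[N:2](C)[N:9](C(=O)C(F)(F)F)[C:4](C)=[C:1]1C(F)(F)F`. Two bonds form, N6-C1 and N9-C4, and the reacting atoms make a ring of five atoms at the transition state. In the same step, C1-C4 drops to a double bond and N6-N2 drops to a single bond.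

The only change from member to member is the group on C1, and it sits directly on a carbon that takes up a new bond. Sorted by the atom attached to C1, four members hold carbon there and two hold a heteroatom. Trifluoromethyl, difluoromethyl and ethyl attach through a saturated carbon, oxazol-2-yl through a ring carbon, methylthio through sulfur and methoxy through oxygen.

How high is the climb for each? One convention comes first: unless something else is named, an energy here is an electronic energy at ωB97M-V/def2-TZVP on geometries from B3LYP-D3(BJ)/def2-SVP in the gas phase, and a barrier is counted from the complex of the two partners. Begin with two groups that attach through a saturated carbon: the barrier in electronic energy above the complex of the two partners at ωB97M-V/def2-TZVP//B3LYP-D3(BJ)/def2-SVP in the gas phase for the ethyl member, 18.6 kcal/mol, is higher than that for the trifluoromethyl member, 17.3 kcal/mol. Now take the third such group beside the ring group: the barrier in electronic energy above the complex of the two partners at ωB97M-V/def2-TZVP//B3LYP-D3(BJ)/def2-SVP in the gas phase for the difluoromethyl member, 18.3 kcal/mol, is lower than that for the oxazol-2-yl member, 21.2 kcal/mol. With sulfur and oxygen on C1, the barrier in electronic energy above the complex of the two partners at ωB97M-V/def2-TZVP//B3LYP-D3(BJ)/def2-SVP in the gas phase for the methylthio member, 21.9 kcal/mol, is higher than that for the methoxy member, 20.2 kcal/mol. Over the six members there is a range of 4.6 kcal/mol between the lowest and the highest value of the barrier in electronic energy above the complex of the two partners at ωB97M-V/def2-TZVP//B3LYP-D3(BJ)/def2-SVP in the gas phase in the series.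

Now the reaction energies. The first pair comes out with a reaction energy of -48.2 kcal/mol in electronic energy between the minima at the two ends of the path at ωB97M-V/def2-TZVP//B3LYP-D3(BJ)/def2-SVP in the gas phase for the trifluoromethyl member and a reaction energy of -48.2 kcal/mol in electronic energy between the minima at the two ends of the path at ωB97M-V/def2-TZVP//B3LYP-D3(BJ)/def2-SVP in the gas phase for the ethyl member. The second pair has a reaction energy of -47.6 kcal/mol in electronic energy between the minima at the two ends of the path at ωB97M-V/def2-TZVP//B3LYP-D3(BJ)/def2-SVP in the gas phase for the difluoromethyl member and a reaction energy of -45.4 kcal/mol in electronic energy between the minima at the two ends of the path at ωB97M-V/def2-TZVP//B3LYP-D3(BJ)/def2-SVP in the gas phase for the oxazol-2-yl member. The sulfur and oxygen pair has a reaction energy of -47.0 kcal/mol in electronic energy between the minima at the two ends of the path at ωB97M-V/def2-TZVP//B3LYP-D3(BJ)/def2-SVP in the gas phase for the methylthio member and a reaction energy of -56.2 kcal/mol in electronic energy between the minima at the two ends of the path at ωB97M-V/def2-TZVP//B3LYP-D3(BJ)/def2-SVP in the gas phase for the methoxy member. Does the reaction energy go along with the barrier here?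

Among the six members, in six of the nine pairs that differ in both, the lower barrier in electronic energy above the complex of the two partners at ωB97M-V/def2-TZVP//B3LYP-D3(BJ)/def2-SVP in the gas phase goes with the lower reaction energy between the minima at the two ends of the path, in the other three with the higher: the two do not go one way together; in two further pairs the barrier differs though the reaction energy does not.

Next come the distances at the transition state, starting with the new bond on the carbon that bears the varied group. In rising order of the length of N6-C1 at the transition state: the methoxy member, 2.05 Å; the difluoromethyl member, 2.13 Å, and the ethyl member, 2.13 Å, and the methylthio member, 2.13 Å, and the trifluoromethyl member, 2.13 Å, about the same; the oxazol-2-yl member, 2.20 Å. Does the N6-C1 distance go along with the barrier?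

Among the six members, in four of the seven pairs that differ in both, the lower barrier in electronic energy above the complex of the two partners at ωB97M-V/def2-TZVP//B3LYP-D3(BJ)/def2-SVP in the gas phase goes with the shorter N6-C1 distance at the transition state, in the other three with the longer: the two do not go one way together; in four further pairs the barrier differs though that distance does not.

The other new bond is N9-C4, on the carbon that bears the methyl group. In rising order of the length of N9-C4 at the transition state: the oxazol-2-yl member, 2.09 Å; the difluoromethyl member, 2.18 Å, and the methylthio member, 2.18 Å, and the trifluoromethyl member, 2.19 Å, and the ethyl member, 2.21 Å, about the same; the methoxy member, 2.27 Å. Does the N9-C4 distance go along with the barrier?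

Among the six members, in four of the seven pairs that differ in both, the lower barrier in electronic energy above the complex of the two partners at ωB97M-V/def2-TZVP//B3LYP-D3(BJ)/def2-SVP in the gas phase goes with the longer N9-C4 distance at the transition state, in the other three with the shorter: the two do not go one way together; in four further pairs the barrier differs though that distance does not.

Now each member on its own, with its two new bonds side by side. For what comes next, by bond order is meant the Wiberg bond order in the IAO basis, at B3LYP-D3(BJ)/def2-SVP. Take the trifluoromethyl group on C1: N6-C1 at the transition state of the trifluoromethyl member, 2.13 Å, is shorter than N9-C4, 2.19 Å. In that same structure, N6-C1 and N9-C4 are about equally far along at the transition state of the trifluoromethyl member. With sulfur on C1, N6-C1 at the transition state of the methylthio member, 2.13 Å, is shorter than N9-C4, 2.18 Å, and N6-C1 and N9-C4 are about equally far along at the transition state of the methylthio member. With oxygen on C1, N9-C4 at the transition state of the methoxy member, 2.27 Å, is longer than N6-C1, 2.05 Å. With the ring group on C1, N6-C1 at the transition state of the oxazol-2-yl member, 2.20 Å, is longer than N9-C4, 2.09 Å.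

How evenly do the two new bonds change in these structures? The calculation has a synchronicity of 0.88 at the transition state of the methoxy member, a synchronicity of 0.92 at the transition state of the oxazol-2-yl member and a synchronicity of 0.97 at the transition state of the trifluoromethyl member.

And how far has the ring closure come at the top of the climb? The transition state is early in all six members. The two forming bonds have made 30% of their change in bond order on average at the transition state of the methoxy member, and the two forming bonds have made 31% of their change in bond order on average at the transition state of the oxazol-2-yl member.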